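Start where nothing has changed yet, and take stock of what is actually there. One molecule is `C=C[C:8]#[N+:2][O-:5]`: a vinyl group on C8, a triple bond from C8 to N2, a positive formal charge on N2 and a negative one on O5. The other is `C[C:4]1=[CH:3]CCCC1=O`: a six-membered ring with a ketone, whose neighbouring carbon C4 carries a methyl group and is joined by a double bond to C3, which carries one hydrogen. The product is `C=C[C:8]1=[N:2][O:5][C@H:3]2CCCC(=O)[C@@:4]12C`.

What has to happen is read off by setting the drawings side by side. C8-C4 forms and O5-C3 forms. C8-N2 drops to a double bond, and C4-C3 drops to a single bond. C8, N2, O5, C3 and C4 then make up a new five-membered ring that shares C3 and C4 with the carbocycle, so C4 ends up with four carbon neighbours.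

The drawings tell nothing beyond that. Where do the atoms stand when the bonds start to change, and what has the energy done by then? Where on the path is the transition state, and how high? When does each of the two new bonds reach the midpoint of its change? Are there one or several stages?

Before any number is used, its meaning has to be fixed. For the energies, the level is B3LYP-D3(BJ)/def2-SVP in the gas phase and the energies are given in electronic energy, unless something else is named; a barrier is counted from the complex of the two partners. For the bonds, by bond order is meant the Wiberg bond order in the IAO basis, by charge the IAO charge.

Now to the start of the stretch, where the things to look at are the two gaps between the molecules and the energy. In the calculation, at 4% of the stretch of the path in which the bonds change the electronic energy at B3LYP-D3(BJ)/def2-SVP in the gas phase is 9.5 kcal/mol above the complex of the two partners, with C8-C4 at 2.60 Å (bond order 0.05), O5-C3 at 2.50 Å (0.07).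

The next thing a sceptic wants is the position of the top. On the computed path, the transition state lies at 37% of the stretch of the path in which the bonds change. Counted in progress of the bonds, judged by how far the bond changes have come, the transition state is early.

How high is that top? The path's own level gives a barrier in electronic energy above the complex of the two partners at B3LYP-D3(BJ)/def2-SVP in the gas phase that comes to 16.6 kcal/mol. A single-point energy on the same geometries yields a barrier in electronic energy above the complex of the two partners at ωB97M-V/def2-TZVP//B3LYP-D3(BJ)/def2-SVP in the gas phase that comes to 18.8 kcal/mol.

Beyond the top the question is when each new bond passes its midpoint. For the carbon-carbon bond, C8-C4 reaches half of its change at 52% of the stretch of the path in which the bonds change. For the oxygen-carbon bond, O5-C3 reaches half of its change at 54% of that stretch.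

Is there a pause anywhere along the way? As to the form of the profile, the path runs in one stage.

What remains is a look at the product side, again at the two new contacts and at the energy relative to the starting complex. There, at 75% of the stretch of the path in which the bonds change the electronic energy at B3LYP-D3(BJ)/def2-SVP in the gas phase is 1.2 kcal/mol below the complex of the two partners, with C8-C4 at 1.80 Å (bond order 0.76), O5-C3 at 1.84 Å (0.66).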